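Read from the left of `CCC(=O)C[CH2:7][c:9]1[n:3][o:1][c:5](=O)[o:6]1>>CCC(=O)C[CH2:7][N:3]=[C:9]=[O:6].O=[C:5]=[O:1]`, the methylene carbon C7 is bonded to the ring carbon C9. C7 is also bonded to a second methylene group, and that group is bonded to a ketone carbonyl that carries an ethyl group. The reactant holds a five-membered ring with three heteroatoms. Around that ring, C9 carries N3 and O6, N3 is bonded to O1, and O1 and O6 are both bonded to C5, which bears a carbonyl oxygen outside the ring. On the right, N3 carries C7 and C9 lies between N3 and O6 in the isocyanate group, while C5 and O1 end up in carbon dioxide. The drawing thus asks for one new bond, C7-N3, and for three bonds to break: C7-C9, N3-O1 and C5-O6. C9-O6 rises to a double bond, and so does O1-C5.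

The step drawn here, read from left to right, is a loss of carbon dioxide from a dioxazolone to an isocyanate (the Lossen type).

How high is the saddle point between these two ends, and which number is meant when its height is called the barrier? What does each change in the kind of energy do to that number, and from which starting point is it read? As a common basis, what follows is electronic energy at ωB97M-V/def2-TZVP on geometries from B3LYP-D3(BJ)/def2-SVP in the gas phase wherever nothing else is named, with each barrier counted from the reactant at its lowest located minimum. The step then has a barrier of 43.2 kcal/mol in electronic energy above the reactant at its lowest located minimum at ωB97M-V/def2-TZVP//B3LYP-D3(BJ)/def2-SVP in the gas phase.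

Zero-point energy is the vibrational energy that a molecule retains even in its lowest vibrational state. With this term included, the saddle point stands at a barrier of 39.7 kcal/mol in electronic energy with zero-point energy above the reactant at its lowest located minimum at ωB97M-V/def2-TZVP//B3LYP-D3(BJ)/def2-SVP in the gas phase. Going from electronic energy to electronic energy with zero-point energy at B3LYP-D3(BJ)/def2-SVP in the gas phase lowers the barrier, counted from the reactant at its lowest located minimum, by 3.4 kcal/mol. Next in line, the step has a barrier of 40.6 kcal/mol in enthalpy above the reactant at its lowest located minimum at ωB97M-V/def2-TZVP//B3LYP-D3(BJ)/def2-SVP in the gas phase. Going from electronic energy to enthalpy at B3LYP-D3(BJ)/def2-SVP in the gas phase lowers the barrier, counted from the reactant at its lowest located minimum, by 2.6 kcal/mol.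

Free energy is the next kind, and two choices enter with it: the treatment of low modes and the standard state. The harmonic treatment gives the step a barrier of 38.5 kcal/mol in free energy (harmonic, 1 atm) above the reactant at its lowest located minimum at ωB97M-V/def2-TZVP//B3LYP-D3(BJ)/def2-SVP in the gas phase. Going from electronic energy to free energy (harmonic, 1 atm) at B3LYP-D3(BJ)/def2-SVP in the gas phase lowers the barrier, counted from the reactant at its lowest located minimum, by 4.6 kcal/mol. Moving the standard state brings a barrier of 38.5 kcal/mol in free energy (harmonic, 1 M) above the reactant at its lowest located minimum at ωB97M-V/def2-TZVP//B3LYP-D3(BJ)/def2-SVP in the gas phase. With the low modes treated in the other way, the step has a barrier of 38.8 kcal/mol in free energy (low modes after Grimme, 1 atm) above the reactant at its lowest located minimum at ωB97M-V/def2-TZVP//B3LYP-D3(BJ)/def2-SVP in the gas phase. The second standard state then brings a barrier of 38.8 kcal/mol in free energy (low modes after Grimme, 1 M) above the reactant at its lowest located minimum at ωB97M-V/def2-TZVP//B3LYP-D3(BJ)/def2-SVP in the gas phase.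

Each of these barriers starts from the same place. A single molecule stands on the left of the drawing, so no pair of partners enters the question. The path itself, traced from the saddle point toward the reactant, ends in a minimum that serves as a starting point of its own. That end of the path carries a barrier of 41.9 kcal/mol in electronic energy above the minimum at the reactant end of the path at ωB97M-V/def2-TZVP//B3LYP-D3(BJ)/def2-SVP in the gas phase.

The step leads to `CCC(=O)CCN=C=O` and `O=C=O`. Across the whole step the calculation finds a reaction energy in electronic energy between the minima at the two ends of the path at ωB97M-V/def2-TZVP//B3LYP-D3(BJ)/def2-SVP in the gas phase that comes to -38.6 kcal/mol. Beside it stands a reaction energy in electronic energy between the minima at the two ends of the path at B3LYP-D3(BJ)/def2-SVP in the gas phase that comes to -43.9 kcal/mol.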